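`[H]/[N:4]=[N:7]/CN(C)N.[NH3:8]`

The reacting atoms N4, N7, N8 and H8 form a ring of four atoms at the transition state. Two of them come from `[H]/[N:4]=[N:7]/CN(C)N`, where N4 and N7 are joined by a double bond, N4 carrying a hydrogen and N7 a methylene group. The other two come from ammonia, `[NH3:8]`, where H8 is bonded to N8.

The product is `CN(N)C[N:7]([NH2:4])[NH2:8]`. Reading it against the two reactants shows what has to happen. N7-N8 forms, so the ammonia nitrogen ends up on the nitrogen that bears the methylene group. N8-H8 breaks, and N4-H8 forms, which puts the hydrogen on the outer nitrogen. N7-N4 drops to a single bond.

Three things are open. Where do the atoms stand at the reactant end of the stretch in which the bonds change? Which of the bonds changes first, and which go as a pair? How high is the top of the path, and where along it does the top lie?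

Two conventions are needed for the answers. For the energies, what follows is electronic energy at B3LYP-D3(BJ)/def2-SVP in the gas phase wherever nothing else is named, with each barrier counted from the complex of the two partners. For the bonds, by bond order is meant the Wiberg bond order in the IAO basis, by charge the IAO charge.

At the reactant end the things to look at are the distance between the two nitrogen atoms that are to be joined, and whether H8 still belongs to N8. In the calculation, at 2% of the stretch of the path in which the bonds change the electronic energy at B3LYP-D3(BJ)/def2-SVP in the gas phase is 24.2 kcal/mol above the complex of the two partners, with N4-H8 at 2.46 Å (bond order 0.01), N7-N8 at 2.18 Å (0.14), N8-H8 at 1.02 Å (0.92).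

Now the sequence of the bond changes. As for the nitrogen-nitrogen bond and the hydrogen's arrival, along the path N7-N8 changes before N4-H8. The same question for the bond that ammonia gives up: along the path N8-H8 lags behind N7-N8. That leaves the two bonds to H8, and along the path N8-H8 and N4-H8 change together.

Where is the top of the path? The computed profile shows that the transition state comes at 74% of the stretch of the path in which the bonds change. At that place the hydrogen sits between its two nitrogen atoms: at 74% of the stretch of the path in which the bonds change the electronic energy at B3LYP-D3(BJ)/def2-SVP in the gas phase is 63.9 kcal/mol above the complex of the two partners, with N4-H8 at 1.66 Å (bond order 0.26), N7-N8 at 1.52 Å (0.89), N8-H8 at 1.13 Å (0.64).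

How high is the top? The saddle point stands for a barrier in electronic energy above the complex of the two partners at B3LYP-D3(BJ)/def2-SVP in the gas phase that comes to 63.9 kcal/mol. A single-point energy on the same geometries yields a barrier in electronic energy above the complex of the two partners at ωB97M-V/def2-TZVP//B3LYP-D3(BJ)/def2-SVP in the gas phase that comes to 63.8 kcal/mol.

What remains is the product end, where the question is on which nitrogen H8 now sits and what the distance between N7 and N8 has become. There, at 99% of the stretch of the path in which the bonds change the electronic energy at B3LYP-D3(BJ)/def2-SVP in the gas phase is 21.8 kcal/mol above the complex of the two partners, with N4-H8 at 1.03 Å (bond order 0.84), N7-N8 at 1.48 Å (1.00), N8-H8 at 1.74 Å (0.08).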